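The bonds to make and break come straight off the drawing of `C[C@H](c1ccoc1)[CH:1]=[O+:7][BH-:4](C)C>>C[C@H](c1ccoc1)[CH2:1][O:7][B:4](C)C`: H4 moves from B4 to C1, B4-H4 breaks and H4-C1 forms. The starting molecule is the adduct of dimethylborane and an aldehyde, joined through the carbonyl oxygen O7 to boron. As drawn, C1 and O7 share a double bond, O7 carries a positive charge and B4 a negative one. Boron bears two methyl groups, the hydride H4 and O7. C1 is the formyl carbon: besides O7 it bears one hydrogen of its own and a saturated neighbour. That neighbour is a stereocentre with a methyl group, a hydrogen and a furan ring, attached through a ring carbon that does not touch the ring oxygen. In the product C1-O7 drops to a single bond, and C1 is a methylene carbon with the former H4 as its new hydrogen. B4 now bears only its two methyl groups and O7, the drawn charges are gone, and the product is an alkoxy dimethylborane.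

Of this reaction's class 37 reactions are computed by us and summarised on a card (the numbers of one class's reactions, counted together); each is, as drawn, a hydride shift from boron to carbon in the Lewis adduct of a borane and a carbonyl compound; they all start from the adduct of an aldehyde whose formyl group stands on a saturated carbon, and borane or dimethylborane, and have their barrier counted from that adduct, not from the free reactants. At ωB97M-V/def2-TZVP//B3LYP-D3(BJ)/def2-SVP in the gas phase, all energies are electronic; a barrier counts from the minimum at the reactant end of the path. Half of the card's barriers lie under 13.3 kcal/mol, half over it; the middle eight tenths reach from 11.0 kcal/mol to 14.1 kcal/mol. Tried on its own members, each left out in turn, the median of the others misses the calculated barrier by 0.9 kcal/mol on the mean; 86% of these estimates lie within two kcal/mol. Estimated from the other members alone, this reaction's barrier is 13.3 kcal/mol. Computed for this reaction itself, the barrier is 10.6 kcal/mol. That lies under the lower end of the span of the card's middle eight tenths. The estimate missed by 2.7 kcal/mol, too high; that is larger than the card's mean error of 0.9 kcal/mol. At the saddle point, H4-C1 spans 1.94 Å to 2.12 Å over the card's middle eight tenths, is estimated at 2.08 Å and calculated at 1.94 Å; B4-H4 spans 1.24 Å to 1.26 Å over the card's middle eight tenths, is estimated at 1.24 Å and calculated at 1.25 Å.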